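Let us begin with what the forecaster has on its desk: the two structures, the bonds that change, the level, the medium and the question that was asked. What it does not have is any number from the calculation, so it sees no energy, no length and no charge. We put the same thing on the board, and we too start from the drawing alone: `C/[CH:7]=[CH:9]/[CH:2]=[CH2:3].C/[N:1]=[CH:8]/C1CC1>>C[C@@H:7]1[CH:9]=[CH:2][CH2:3][C@@H:8](C2CC2)[N:1]1C`.

As drawn, from left to right, this step is a hetero-Diels-Alder reaction of a diene with a heterodienophile.

Partner A is `[CH2:3]=[CH:2]/[CH:9]=[CH:7]/C`, which bears C2, C3, C7 and C9, and partner B is `C/[N:1]=[CH:8]/C1CC1`, which bears N1 and C8.

Let us walk along the atoms. C3 is the methylene end of the diene, and C7 at the other end carries a methyl group. In the second molecule, C8 carries the cyclopropyl ring and N1 carries a methyl group. Two bonds form, C3-C8 and C7-N1, and a six-membered ring closes. Inside that ring C2-C9 rises to a double bond, while C3-C2, C9-C7 and C8-N1 each drop to a single bond.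

Now we follow the forecaster's reasoning, beginning with the height of the barrier. The forecaster reasoned that neither molecule carries a strongly activating group. It judged the neutral imine a poor dienophile with a high-lying acceptor orbital. It thought the terminal methyl group would raise the diene only modestly. The forecaster concluded that the barrier would stand well above that of an activated case.

Then come the two forming bonds. The forecaster reasoned that C8 would be the electrophilic end of the imine and that it would pair with C3, the unsubstituted end of the diene. C3-C8 should then be the more advanced of the two bonds. The forecaster thought the methyl groups on C7 and N1 would keep C7-N1 long. It also argued that the nitrogen would be reluctant to give up its lone-pair character. As for the position of the transition state, the forecaster reasoned that a high barrier and a moderate reaction energy would make it central.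

We leave the forecast there and take the calculation item by item, with the energies on the board first. One convention covers them: the level is ωB97M-V/def2-TZVP//B3LYP-D3(BJ)/def2-SVP in the gas phase, the energies are given in electronic energy and a barrier is counted from the separated molecules, unless something else is named. Between the two sides of the reaction we find a -30.5 kcal/mol reaction energy between the separate, relaxed molecules of the two sides, in electronic energy at ωB97M-V/def2-TZVP//B3LYP-D3(BJ)/def2-SVP in the gas phase.

What does each molecule pay on the way to the saddle point? The electronic distortion energy of partner B at B3LYP-D3(BJ)/def2-SVP in the gas phase, 6.6 kcal/mol, is smaller than that of partner A, 24.0 kcal/mol. Against these two costs stands an electronic interaction energy of -12.1 kcal/mol between the two distorted partners at the transition state at B3LYP-D3(BJ)/def2-SVP in the gas phase.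

Now for the climb itself. Keeping the structures of the saddle point and of the minima on both sides as B3LYP-D3(BJ)/def2-SVP gave them, the barrier in electronic energy above the separated molecules in the gas phase is 18.6 kcal/mol at B3LYP-D3(BJ)/def2-SVP, 21.3 kcal/mol at M06-2X/6-311+G(d,p), 16.1 kcal/mol at PBE0-D3(BJ)/def2-SVP, 23.2 kcal/mol at ωB97X-D/6-311+G(d,p) and 23.9 kcal/mol at ωB97M-V/def2-TZVP. The blind forecast of 28.0 kcal/mol for the barrier in electronic energy above the separated molecules at ωB97M-V/def2-TZVP//B3LYP-D3(BJ)/def2-SVP in the gas phase turned out 4.1 kcal/mol too high.

Which pair of frontier orbitals lies closer in energy? The gap from the HOMO of partner A to the LUMO of partner B at B3LYP-D3(BJ)/def2-SVP, 6.2 eV, is larger than the gap from the HOMO of partner B to the LUMO of partner A at B3LYP-D3(BJ)/def2-SVP, 5.9 eV.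

We turn to the geometry, and we write down the yardstick for the two forming bonds. The path ends with a C3-C8 distance of 1.54 Å at the product end of the path and a C7-N1 distance of 1.47 Å. Beside these we set a C3-C8 distance of 2.52 Å at the transition state. The forecast of 2.15 Å for C3-C8 turned out 0.37 Å too short. The other forming bond shows a C7-N1 distance of 1.85 Å. The forecast of 2.40 Å for C7-N1 turned out 0.55 Å too long.

That leaves the question of where the saddle point sits on the path, and for this we need bond orders. Here charges are IAO charges and bond orders are Wiberg bond orders in the IAO basis, at B3LYP-D3(BJ)/def2-SVP. The bond order of C3-C8 at the transition state, 0.26, is smaller than that of C7-N1, 0.53. C3-C8 has made 26% of its change in bond order at the transition state, and C7-N1 has made 53% of its change in bond order. The two forming bonds have made 40% of their change in bond order on average. Across the two molecules, partner B has given up 0.07 e of charge at the transition state, and partner A has taken up 0.07 e of charge at the transition state. The step shows a synchronicity of 0.66 at the transition state. The blind forecast that the transition state would be central does not hold: the transition state is early.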